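Let us begin with the bonds that have to be made and broken, and you can read them off the step itself: `[cH:1]1[cH:5][n:2][n:7][cH:4][n:3]1.CC(=O)N[CH:9]=[CH2:10]>>CC(=O)N[C@H:9]1[C@@H:4]2[N:7]=[N:2][C@@H:5]([CH:1]=[N:3]2)[CH2:10]1`. Which bonds are new? Two bonds form, C5-C10 and C4-C9, and they join C5 and C4 of the six-membered ring in `[cH:1]1[cH:5][n:2][n:7][cH:4][n:3]1` to the two alkene carbons of `[CH2:10]=[CH:9]NC(C)=O`. What is lost? No bond breaks outright, but several change their order. C10-C9 drops to a single bond. C5-N2, N7-C4, C1-C5 and C4-N3 also drop to single bonds. N2-N7 rises to a double bond, and C1-N3 rises to a double bond. The amide group stays on C9.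

The step drawn here, read from left to right, is a Diels-Alder reaction of an azine with an alkene.

Where do the structures come from? The saddle point and the minima on both sides were optimised at B3LYP-D3(BJ)/def2-SVP in gas phase, and every other level you meet here is a single point on those geometries. Two questions are open for you. How high is the barrier at each level? And how far does each level stand from the geometry's own?

Barriers are counted from the separated molecules; unless something else is named they are given in electronic energy, in the gas phase, at B3LYP-D3(BJ)/def2-SVP. The calculation gives the step a barrier in electronic energy above the separated molecules at B3LYP-D3(BJ)/def2-SVP in the gas phase that comes to 16.4 kcal/mol. Now keep the structures and change the level. The single point on the same basis set brings a barrier in electronic energy above the separated molecules at PBE0-D3(BJ)/def2-SVP//B3LYP-D3(BJ)/def2-SVP in the gas phase that comes to 12.7 kcal/mol. The next level in line has a new basis set as well, and there the step shows a barrier in electronic energy above the separated molecules at M06-2X/def2-TZVP//B3LYP-D3(BJ)/def2-SVP in the gas phase that comes to 20.2 kcal/mol. Stay on that basis set, and the neighbouring level yields a barrier in electronic energy above the separated molecules at ωB97X-D/def2-TZVP//B3LYP-D3(BJ)/def2-SVP in the gas phase that comes to 22.6 kcal/mol. The same method with another basis set gives a barrier in electronic energy above the separated molecules at ωB97X-D/6-311+G(d,p)//B3LYP-D3(BJ)/def2-SVP in the gas phase that comes to 20.4 kcal/mol.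

What about the whole step, with `CC(=O)N[C@@H]1C[C@@H]2C=N[C@H]1N=N2` as its product? Take the levels in the same order. The geometry's own level assigns the step a -11.7 kcal/mol reaction energy in electronic energy between the separate, relaxed molecules of the two sides at B3LYP-D3(BJ)/def2-SVP in the gas phase. Its partner on the same basis set reports a -21.1 kcal/mol reaction energy in electronic energy between the separate, relaxed molecules of the two sides at PBE0-D3(BJ)/def2-SVP//B3LYP-D3(BJ)/def2-SVP in the gas phase. With the new basis set comes a -13.0 kcal/mol reaction energy in electronic energy between the separate, relaxed molecules of the two sides at M06-2X/def2-TZVP//B3LYP-D3(BJ)/def2-SVP in the gas phase. The neighbouring level on that basis set has a -13.2 kcal/mol reaction energy in electronic energy between the separate, relaxed molecules of the two sides at ωB97X-D/def2-TZVP//B3LYP-D3(BJ)/def2-SVP in the gas phase. The final single point, on another basis set, brings a -15.9 kcal/mol reaction energy in electronic energy between the separate, relaxed molecules of the two sides at ωB97X-D/6-311+G(d,p)//B3LYP-D3(BJ)/def2-SVP in the gas phase.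

Now return to the barrier and set each level beside the geometry's own, in that same order. With the basis set held, going from B3LYP-D3(BJ)/def2-SVP to PBE0-D3(BJ)/def2-SVP//B3LYP-D3(BJ)/def2-SVP, in electronic energy in the gas phase, lowers the barrier, counted from the separated molecules, by 3.8 kcal/mol. Where the basis set is new as well, going from B3LYP-D3(BJ)/def2-SVP to M06-2X/def2-TZVP//B3LYP-D3(BJ)/def2-SVP, in electronic energy in the gas phase, raises the barrier, counted from the separated molecules, by 3.8 kcal/mol. For the neighbouring level on that basis set, going from B3LYP-D3(BJ)/def2-SVP to ωB97X-D/def2-TZVP//B3LYP-D3(BJ)/def2-SVP, in electronic energy in the gas phase, raises the barrier, counted from the separated molecules, by 6.2 kcal/mol. And with the same method on another basis set, going from B3LYP-D3(BJ)/def2-SVP to ωB97X-D/6-311+G(d,p)//B3LYP-D3(BJ)/def2-SVP, in electronic energy in the gas phase, raises the barrier, counted from the separated molecules, by 4.0 kcal/mol.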